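Look at the drawn structures before anything else. Two azides, `C=CC[N:9]=[N+:7]=[N-:8]` and `CC(C)(C)[N:9]=[N+:7]=[N-:8]`, each meet the same alkyne, `[CH:6]#[C:1]C(F)(F)F`. Where is the one change? It sits on N9, the end nitrogen of the azide that gains a bond: an allyl group in one member, a tert-butyl group in the other. What does N9 bond to? It bonds to C1, the alkyne carbon that carries the trifluoromethyl group, while the other end nitrogen, N8, bonds to C6, the alkyne carbon that carries hydrogen. The varied group stands on a reacting atom, and the trifluoromethyl group stands on its partner across the new N9-C1 bond.

What would you expect from that alone? The forecaster expected two effects. It reasoned that the tert-butyl group would be somewhat the stronger donor, and that this would help a little against an electron-poor alkyne. It pictured the three methyl groups pressing on the three fluorines across the forming N9-C1 bond, and it thought that contact should be repulsive. It thought the allyl chain could rotate away from the trifluoromethyl group at little expense. The forecaster concluded that the repulsion should outweigh the donor advantage, so the allyl member would have the lower barrier. It also reasoned that the gap should stay limited, with the forming bonds still long at the transition state.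

For what comes next, the level is ωB97M-V/def2-TZVP//B3LYP-D3(BJ)/def2-SVP in the gas phase and the energies are given in electronic energy, unless something else is named; a barrier is counted from the separated molecules. On the direction, the blind forecast that the allyl member would have the lower barrier holds: the barrier in electronic energy above the separated molecules at ωB97M-V/def2-TZVP//B3LYP-D3(BJ)/def2-SVP in the gas phase for the tert-butyl member, 16.4 kcal/mol, is higher than that for the allyl member, 14.9 kcal/mol. The blind forecast of 2.0 kcal/mol for the gap by which the allyl member would lie below the other, both barriers taken in electronic energy above the separated molecules at ωB97M-V/def2-TZVP//B3LYP-D3(BJ)/def2-SVP in the gas phase, came out 0.5 kcal/mol too large, which counts as a hit. Set the two members side by side and the barrier in electronic energy above the separated molecules at ωB97M-V/def2-TZVP//B3LYP-D3(BJ)/def2-SVP in the gas phase of the allyl member lies 1.5 kcal/mol below that of the tert-butyl member.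

What do the two transition states look like? Charges are IAO charges and bond orders are Wiberg bond orders in the IAO basis, at B3LYP-D3(BJ)/def2-SVP. Take N9-C1, at the atom where the varied group stands. N9-C1 at the transition state of the allyl member, 2.15 Å, is shorter than that bond at the transition state of the tert-butyl member, 2.22 Å. Now go to the far end of the azide, to N8-C6. N8-C6 at the transition state of the tert-butyl member, 2.09 Å, is shorter than that bond at the transition state of the allyl member, 2.19 Å.

Next, you look inside each member. For the allyl member, N8-C6 at the transition state of the allyl member, 2.19 Å, is longer than N9-C1, 2.15 Å, and N9-C1 and N8-C6 are about equally far along at the transition state of the allyl member. In the tert-butyl member, N9-C1 at the transition state of the tert-butyl member, 2.22 Å, is longer than N8-C6, 2.09 Å, and at the transition state of the tert-butyl member, N8-C6 and N9-C1 are about equally far along. Where on the path do these structures stand? The transition state is early in both members. And the charges on the reacting atoms? The two members are about the same in the charge on N9, the charge on N8, the charge on C1 and the charge on C6, all at the transition state.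

Where does the step end? In `C=CC[n:9]1[n:7][n:8][cH:6][c:1]1C(F)(F)F` and `CC(C)(C)[n:9]1[n:7][n:8][cH:6][c:1]1C(F)(F)F`, with the trifluoromethyl group on the ring carbon beside N9. The reaction energy in electronic energy between the separate, relaxed molecules of the two sides at ωB97M-V/def2-TZVP//B3LYP-D3(BJ)/def2-SVP in the gas phase for the allyl member, -78.6 kcal/mol, is lower than that for the tert-butyl member, -75.1 kcal/mol.

Does the barrier go along with the N8-C6 distance at the transition state? In this pair the lower barrier in electronic energy above the separated molecules at ωB97M-V/def2-TZVP//B3LYP-D3(BJ)/def2-SVP in the gas phase goes with the longer N8-C6 distance at the transition state.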